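Which groups sit at the reacting atoms in `C/[N+:8]([CH2-:7])=[CH:1]/[C:3](C)=O.CC[C:4]#[CH:2]>>CC[C:4]1=[CH:2][C@@H:1]([C:3](C)=O)[N:8](C)[CH2:7]1`?

As drawn, from left to right, this step is a 1,3-dipolar cycloaddition of an azomethine ylide to an alkyne.

In the ylide, C1 carries one hydrogen and an acetyl group, whose carbonyl carbon is C3. N8, next to C1, carries a methyl group and the formal positive charge. C7 is a methylene end on N8 and carries the formal negative charge. In the alkyne, C2 carries one hydrogen and C4 an ethyl group.

Which new bonds appear? Two bonds form. C1-C2 joins the acetyl-bearing carbon of the ylide to the hydrogen-bearing carbon of the alkyne. C7-C4 joins the methylene end to the ethyl-bearing carbon.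

What happens to the bonds already present? C2-C4 drops to a double bond. N8 ends with three single bonds, to C1, C7 and its methyl group, and in the product N8 and C7 carry no formal charge.

What does the product look like? `CC[C:4]1=[CH:2][C@@H:1]([C:3](C)=O)[N:8](C)[CH2:7]1` is a five-membered ring with one nitrogen and one carbon-carbon double bond. Its C1 is a stereocentre, drawn as one configuration, with a hydrogen, the acetyl group, C2 and N8 as its four different neighbours.

Each barrier stands above the separated molecules; the barriers told here are electronic energies, all at B3LYP-D3(BJ)/def2-SVP; a solvent model enters by single points alone, on the geometries optimised in the gas phase.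

The barrier of this step is 4.4 kcal/mol in the gas phase, 7.2 kcal/mol in a conductor-like polarizable continuum model of acetonitrile; that makes a shift of +2.8 kcal/mol.

Looking at all 142 counted steps of this class, the barrier shifts by a median of +2.6 kcal/mol, in eight of ten steps by +1.8 kcal/mol to +3.2 kcal/mol; this step, itself counted, lies within that span.

With a further step of the class in view, add 2.6 kcal/mol to the value in the gas phase, and the result estimates that step's barrier in the conductor-like model of acetonitrile; the margin on that is 0.8 kcal/mol (so far does the span reach from its median); such a margin leaves the continuum model's own error aside.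

This step's barrier by the rule is 4.4 kcal/mol plus 2.6 kcal/mol, which is 7.0 kcal/mol; the barrier computed in the conductor-like model of acetonitrile is 7.2 kcal/mol, and that leaves 0.2 kcal/mol, inside the margin; the barrier in the gas phase, left as it is, lies 2.8 kcal/mol from the value computed in the conductor-like model of acetonitrile.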